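`C#C[C:2](=C)[C:8](=[C:7]=C)[OH:1]`

With C2-C7 to be made and C8-C2 to be broken in `C#C[C:2](=C)[C:8](=[C:7]=C)[OH:1]>>[H]/[O+:1]=[C-:8]\[C:7](=C)[C:2](=C)C#C`, what does the molecule become, and how is the barrier of this step corrected? Sorted by what happens to the bonds, this step stands with steps that start from one molecule, from a public data set, recomputed at one level, in which likewise a carbon-carbon bond forms, a carbon-carbon bond breaks, a carbon-oxygen single bond becomes a double bond and a carbon-carbon double bond becomes a single bond. The sorting looks at the changing bonds and at which of them share an atom, at nothing beyond in the molecule; the members hold up to 10 non-hydrogen atoms.

The reactant is one open-chain molecule of seven carbons and one oxygen. C8, C7 and a methylene end make up an allene unit, with C7 at its centre, double-bonded to C8 on one side and to the methylene end on the other. C8 bears the hydroxyl oxygen O1 and is joined by a single bond to C2. C2 is an alkene carbon: it bears a methylene end through a double bond and an ethynyl group through a single bond. The new C2-C7 bond and the loss of C8-C2 transfer C2, with its methylene end and ethynyl group, from C8 to C7. In the same step C8-O1 rises to a double bond and C8-C7 drops to a single bond. At the saddle point C2, C7 and C8 form a three-membered ring, with O1 outside it. In the product C8 has two neighbours, O1 and C7, and carries the formal negative charge, while O1 bears its hydrogen and the formal positive charge.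

B3LYP-D3(BJ)/def2-SVP, gas phase, for energies, geometries and harmonic frequencies alike; in this class one molecule passes through the saddle point, and both barriers count from the minimum at the reactant end of the path. No vibration is ever at rest; what all of them keep at absolute zero is the zero-point energy, and its change enters the barrier. This step's barrier goes from 64.4 kcal/mol in electronic energy to 62.2 kcal/mol with zero-point energy: by -2.2 kcal/mol. Counted over 65 of the class's steps, the correction has a median of -1.9 kcal/mol; the middle four fifths reach from -2.5 kcal/mol to -1.4 kcal/mol; the step told here lies inside that range. The rule to carry over: electronic barrier less 1.9 kcal/mol gives the barrier with zero-point energy, within 0.6 kcal/mol for at least four in five counted steps. Checked on this step itself: 62.5 kcal/mol from the rule, 62.2 kcal/mol from the calculation, a distance of 0.3 kcal/mol, inside the margin.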